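Question: what happens along the step `CCC/[N:4]=[CH:7]/[N-:3][N+:8]#[C:9]C>>CCC[n:4]1[c:9](C)[n:8][n:3][cH:7]1`, and how high is its barrier?

One bond has to form, C9-N4, and no bond has to break. As drawn, from left to right, this step is a ring closure of an N-imidoyl nitrile imine to a 4H-1,2,4-triazole. The drawn bonds around the new one change as well: C9-N8 goes from a triple bond to a double bond, C7-N4 drops to a single bond, and N3-C7 rises to a double bond. C9 carries a methyl group and N4 carries a propyl group. N3 bears the formal negative charge, N8 bears the formal positive charge, and C7 links N3 to N4 and carries a hydrogen. The chain runs N4, C7, N3, N8, C9, and joining its two ends closes a ring. The product `CCCn1cnnc1C` has a five-membered ring.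

How close do the two ends of the chain stand at the saddle point? The optimised structure has a C9-N4 distance of 2.45 Å at the transition state, and the path ends with a C9-N4 distance of 1.38 Å at the product end of the path.

Charges are IAO charges and bond orders are Wiberg bond orders in the IAO basis, at B3LYP-D3(BJ)/def2-SVP. How much of the new bond exists at that point? The calculation finds C9-N4 with a bond order of 0.20 at the transition state. C9-N4 has made 12% of its change in bond order. And the bonds of the chain, whose drawn orders have to shift? The same structure holds N3-C7 with a bond order of 1.22, C9-N8 with a bond order of 2.27 and C7-N4 with a bond order of 1.71. This is an early transition state. The path has a single stage.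

What happens to the charge on the two atoms that are being joined? For the carbon end, the calculation sets a charge of 0.08 e on C9 at the reactant end of the path beside a charge of 0.15 e on C9 at the transition state. For the nitrogen end, the pair is a charge of -0.37 e on N4 at the reactant end of the path and a charge of -0.36 e on N4 at the transition state.

That leaves the energy of the step. Energies are given in electronic energy at ωB97M-V/def2-TZVP//B3LYP-D3(BJ)/def2-SVP in the gas phase and a barrier is counted from the reactant at its lowest located minimum, unless something else is named. How high is the climb to the saddle point? The ring closure has a barrier of 4.6 kcal/mol at ωB97M-V/def2-TZVP//B3LYP-D3(BJ)/def2-SVP in the gas phase, in electronic energy, above the reactant at its lowest located minimum. Where does the step end? It ends with a -61.7 kcal/mol reaction energy at ωB97M-V/def2-TZVP//B3LYP-D3(BJ)/def2-SVP in the gas phase, in electronic energy, between the reactant and the product, each at its lowest located minimum.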